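B: What does it cost to make the one new bond in this step?

A: Here is the step: `C([CH:8]=[CH2:4])Oc1c(C(C(C)C)=O)c2OC([C@H]3[C@@H]([C@@](CC3)(O)C)Cc2c([c:6]1)O)(C)C>>[C@@H]12[C@](C)(O)CC[C@H]1C(C)(Oc1c(C(=O)C(C)C)c3OC[CH:8][CH2:4][c:6]3c(c1C2)O)C`. The drawing shows an attack of an aryl radical on an allyl group that closes a six-membered ring.

B: Which bonds change?

A: C4-C6 forms, and C4-C8 turns into a single bond. Nothing is drawn as breaking. In the reactant the unpaired electron is drawn on C6; in the product it is drawn on C8.

B: What stands around those atoms?

A: C6 is a carbon of the benzene ring, flanked by the carbon bearing the hydroxyl group and the carbon bearing the allyl oxygen. The ketone group stands on the next ring carbon beyond that oxygen-bearing carbon. The oxygen is joined to a methylene group, that methylene to C8, and C8 to the terminal C4.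

B: So the new ring holds C6, the oxygen-bearing carbon, the oxygen, the methylene, C8 and C4?

A: Yes.

B: How long is the double bond in the reactant?

A: The reactant has C4-C8 at 1.32 Å at the path's reactant end.

B: And at the transition state, how close is C4 to C6, and what does C4-C8 look like?

A: The saddle point shows C4-C6 of length 2.32 Å at the transition state, alongside C4-C8 at 1.35 Å at the saddle.

B: And in the product?

A: The product has a C4-C6 separation of 1.51 Å in the path's last minimum and C4-C8 at 1.48 Å in the path's last minimum.

B: Now the energy. How high is the transition state?

A: Counting starts at the starting minimum, with gas-phase electronic energy. The origin of geometries and energies is a neural network potential, OrbMol v2. For this closure the calculation returns a barrier of 5.8 kcal/mol. The path started from one initial conformer.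

B: Where does the step finish?

A: The closure comes with a -39.8 kcal/mol reaction energy from start to end of the path. The potential mimics ωB97M-V/def2-TZVPD.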